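`C[Si](C)(C)[N:5]=[N+:3]=[N-:4].C[C:1](C#N)=[CH2:6]>>C[Si](C)(C)[N:5]1[N:3]=[N:4][C@@:1](C)(C#N)[CH2:6]1`

As drawn, a trimethylsilyl azide meets an alkene whose substituted carbon bears a methyl group and a cyano group. Two bonds form, N5-C6 and N4-C1, and a ring of five atoms closes. Is it the central nitrogen of the azide group whose charge becomes more negative than any other on the way to the transition state?

In naming the two molecules, partner A is `C[Si](C)(C)[N:5]=[N+:3]=[N-:4]`, which bears N3, N4 and N5, and partner B is `[CH2:6]=[C:1](C)C#N`, which bears C1 and C6. For the azide and the alkene at the start, the reactant end of the path is one complex in which the two partners lie side by side.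

Atom by atom, the IAO charge, at B3LYP-D3(BJ)/def2-SVP, in e at the reactant end of the path, then at the transition state, then at the product end: N5 -0.52, -0.41, -0.35; N3 0.35, 0.20, -0.01; N4 -0.25, -0.17, -0.21; C6 -0.24, -0.21, -0.16; C1 -0.01, -0.05, 0.08.

N3 is the central nitrogen of the azide group, drawn with a formal positive charge between N5 and N4; on the way to the transition state N3 has become more negative by 0.15 e: the largest such shift among the labelled atoms.

N5 is the azide nitrogen bonded to the silicon of the trimethylsilyl group; on the way to the transition state N5 has become more positive by 0.11 e: the largest such shift among the labelled atoms.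

Once more in the order reactant end of the path, transition state, product end, the bonds that change have these Wiberg orders (IAO basis, at B3LYP-D3(BJ)/def2-SVP): N5-C6 0.00, 0.44, 0.98; N4-C1 0.00, 0.33, 0.94; N5-N3 1.59, 1.44, 1.20; C6-C1 1.85, 1.43, 0.97; N3-N4 2.26, 2.10, 1.79.

The transition state has a single imaginary frequency of 459i cm-1; of the stretching of the two forming bonds in that mode N5-C6 makes up the largest share, 53%.

The azide group of three nitrogens and the carbon-carbon double bond C6-C1 both change shape on the way to the ring of five reacting atoms, and to reach its shape at the transition state partner A needs 23.5 kcal/mol of electronic energy and partner B 9.9 kcal/mol at B3LYP-D3(BJ)/def2-SVP in the gas phase: the larger part of the distortion is partner A's. Between the azide nitrogens and the alkene carbons the calculation finds an electronic interaction energy of -17.0 kcal/mol between the two distorted partners at the transition state at B3LYP-D3(BJ)/def2-SVP in the gas phase.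

Reactant end of the path, transition state, product end: in that order, the sum of the Wiberg orders of the changing bonds that end at one atom: N3 (N5-N3 and N3-N4): 3.85, 3.54, 2.99, the transition state's neither the lowest nor the highest of the three by as much as 0.10; N5 (N5-C6 and N5-N3): 1.59, 1.88, 2.18, the transition state's neither the lowest nor the highest of the three by as much as 0.10.

For the closing of the ring through N5-C6 and N4-C1 the computed result is a barrier in electronic energy above the separated molecules at ωB97M-V/def2-TZVP//B3LYP-D3(BJ)/def2-SVP in the gas phase that comes to 21.9 kcal/mol.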